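The forecaster could see the two drawn structures, the list of bonds that change, and the level and medium of the calculation; it could see no geometry and no energy. The reactant `C/[N:9]=[C:4](/C)[C:1](=O)[NH:2]O` is an open chain. C4 carries a methyl group, is doubly bonded to N9 and is singly bonded to C1. N9 bears a methyl group of its own. C1 is a carbonyl carbon bonded to N2, and N2 bears one hydrogen and a hydroxyl group. The product `C[N:9]1[C:1](=O)[C@:4]1(C)[NH:2]O` holds a ring of three atoms, N9, C1 and C4, in which C1 keeps its carbonyl oxygen and C4 carries both its methyl group and the hydroxylamino nitrogen N2. Set side by side, the two drawings require that C1-N9 forms, that N2-C4 forms and that N2-C1 breaks, while C4-N9 drops to a single bond. The four reacting atoms make a ring of four at the transition state.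

From these drawings the forecaster reasoned that an open chain is exchanged for a small ring that no substituent would help to carry. It thought that the carbonyl group on C1 would give up its amide stabilisation as the bond to N2 lengthens. The forecaster concluded that the product should lie above the reactant, so that the transition state should be late. In the forecaster's view the new ring would be largely assembled at that point. For C1-N9 the forecaster argued that the two atoms are bridged by one atom in the reactant, and it expected a distance at the transition state somewhat beyond that of a ring bond. For N2-C1 the forecaster assumed a short amide bond that would have to stretch considerably before N2 could reach C4. The forecaster judged that closing the ring, breaking the amide bond and shifting a nitrogen in one step should make the process demanding, and it guessed the barrier on those grounds.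

The geometry comes next. The saddle point of the calculation shows 1.78 Å for N2-C4 and 1.59 Å for C1-N9 and 1.64 Å for N2-C1 at the transition state. For the two new bonds, N2-C4 at the transition state, 1.78 Å, is longer than C1-N9, 1.59 Å. The distances are complemented by bond orders and charges: bond orders are Wiberg bond orders in the IAO basis and charges are IAO charges, at B3LYP-D3(BJ)/def2-SVP on the data set's geometries. The calculation gives a bond order of 0.54 for N2-C4 at the transition state, a bond order of 0.69 for C1-N9 and a bond order of 0.61 for N2-C1. For the fourth changing bond it gives a bond order of 1.23 for C4-N9. On how much of each change is made: N2-C4 stands at 53% of its change in bond order, C1-N9 stands at 55% of its change in bond order, and N2-C1 stands at 48% of its change in bond order. On the average, the three forming and breaking bonds have made 52% of their change in bond order on average. The charges on the four reacting atoms show C1 with a charge of 0.44 e and C4 with a charge of 0.18 e. The two nitrogen atoms appear as N9 with a charge of -0.28 e and N2 with a charge of -0.20 e.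

With the geometry described, the question turns to how high the saddle point stands. A convention is needed here: unless something else is named, an energy here is an electronic energy at B3LYP-D3/TZVP in the gas phase, and a barrier is counted from the reactant as the data set optimised it on its own. The saddle point and the energies, at B3LYP-D3/TZVP, come from the RGD1 data set, which assigned the saddle point to this reaction with a trained classifier and reports no path followed from it at a DFT level; ours, on the data set's geometries, are the bond orders and charges, at B3LYP-D3(BJ)/def2-SVP. The calculation gives a barrier in electronic energy at B3LYP-D3/TZVP in the gas phase (above the reactant as the data set optimised it on its own) that comes to 92.5 kcal/mol. For the two sides it gives a reaction energy in electronic energy at B3LYP-D3/TZVP in the gas phase (between the molecules of the two sides, each as the data set optimised it on its own) that comes to 31.8 kcal/mol. The way back has a 60.7 kcal/mol reverse barrier in electronic energy at B3LYP-D3/TZVP in the gas phase (above the product as the data set optimised it on its own).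

The verdicts are taken item by item. On the position of the saddle point: the blind forecast that the transition state would be late does not hold: the saddle point is central. On the ring-closing bond: the blind forecast of 1.75 Å for C1-N9 at the transition state came out 0.16 Å too long. On the amide bond: the forecast of 2.05 Å for N2-C1 came out 0.41 Å too long. On the height: the blind forecast of 52.0 kcal/mol for the barrier in electronic energy at B3LYP-D3/TZVP in the gas phase (above the reactant as the data set optimised it on its own) came out 40.5 kcal/mol too low.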